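Which bonds have to be made and broken in `CCS[C@H]1C[C@@H:5]2[CH:2]=[C:6](C(=O)OC)[C@H:3]1[O:7][C:4]2=O>>CCS[C@H]1C[CH:5]=[CH:2][C:6](C(=O)OC)=[CH:3]1.O=[C:4]=[O:7]`, and what sits at the reacting atoms? The step drawn here, read from left to right, is a retro-Diels-Alder loss of carbon dioxide from the bicyclic adduct of a 2-pyrone and an alkene. Two bonds have to break, C5-C4 and C3-O7, and no bond forms between atoms that are apart in the reactant. The reactant is bicyclic: a six-membered carbon ring whose bridgeheads, C5 and C3, are spanned by a lactone bridge of two atoms, with C5 bonded to C4 and C3 bonded to O7. C4 also bears the carbonyl oxygen. Within the carbon ring, C2 and C6 share a double bond, C2 is bonded to C5, and C6 is bonded to C3. C5, C3 and C2 each carry one hydrogen, and C6 carries a methyl ester group. The other two ring carbons are a methylene bonded to C5 and a carbon with an ethylthio group bonded to C3. In the carbon ring of the product, C5-C2 rises to a double bond, C6-C3 rises to a double bond and C2-C6 drops to a single bond, which makes that ring a cyclohexadiene. O7-C4 rises to a double bond, and C4 leaves with its two oxygens as carbon dioxide. All barriers rest on electronic energies from B3LYP-D3(BJ)/def2-SVP; as its zero a barrier has the reactant at its lowest located minimum; the geometries are those optimised in the gas phase, and a solvent model enters by single-point energies on them. In the gas phase this step's barrier is 33.5 kcal/mol; in a conductor-like polarizable continuum model of acetonitrile it is 31.3 kcal/mol, a shift of -2.2 kcal/mol with the change of medium. With 400 steps of this class counted, the shifts centre on a median of -1.8 kcal/mol, with eight of ten inside -2.4 kcal/mol to -0.8 kcal/mol; this step belongs to those counted and lies within that span. Should a further step of the class come up, take 1.8 kcal/mol off its barrier in the gas phase to estimate the one in the conductor-like model of acetonitrile, in most cases within 1.0 kcal/mol, the farthest that the span runs from its median; the margin takes up the spread of the shift: how near a continuum model comes to a real solvent is another matter; the margin of this class is larger than half of its median shift (1.0 kcal/mol against 1.8 kcal/mol): in eight of ten counted steps the barrier shifts the same way, by -2.4 kcal/mol at one end and -0.8 kcal/mol at the other. With this step's own numbers the rule reads 33.5 kcal/mol less 1.8 kcal/mol, or 31.7 kcal/mol, beside 31.3 kcal/mol computed in the conductor-like model of acetonitrile, and that leaves 0.4 kcal/mol, inside the margin; without the 1.8 kcal/mol of the rule the gap is 2.2 kcal/mol.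

How often such an estimate holds was counted on some computed cases of the class; for further cases it may hold less often.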